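`C[C@:9]1(c2ccc([N+](=O)[O-])cc2)[CH2:8][C:4](=O)[O:6]1>>C[C:9](c1ccc([N+](=O)[O-])cc1)=[CH2:8].O=[C:4]=[O:6]`

`CCC[C@@:9]1(C)[CH2:8][C:4](=O)[O:6]1>>CCC[C:9](C)=[CH2:8].O=[C:4]=[O:6]`

Taken from left to right as drawn, the one reaction is a loss of carbon dioxide from a beta-lactone ([2+2] cycloreversion to an alkene) and so is the other.

Common to both reactions is the left-hand side: one molecule built on a four-membered ring of three carbon atoms and one oxygen atom. In that ring C9 is bonded to O6, O6 to C4, C4 to C8, and C8 to C9. C4 also carries a doubly bonded oxygen outside the ring, C8 is a methylene carbon, and C9 bears a methyl group and one other group. On the right-hand side stand two molecules, carbon dioxide and an alkene. Carbon dioxide holds C4, O6 and the oxygen that was outside the ring; the alkene holds C8 and C9. In both the 4-nitrophenyl member and the propyl member, C8-C4 breaks and C9-O6 breaks. C8-C9 rises to a double bond, and O6-C4 rises to a double bond. The one group that is changed is that other group on C9: a 4-nitrophenyl group in the 4-nitrophenyl member, a propyl group in the propyl member. On the left-hand side it sits on C9, a ring atom that loses its bond to O6. On the right-hand side it sits on the same atom, now one end of the carbon-carbon double bond of the alkene.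

What is compared throughout is the electronic reaction energy at B3LYP-D3(BJ)/def2-SVP; structures are not part of the comparison: reactants and products are the gas-phase ones in both media; a difference of 1.0 kcal/mol or less is too close to call; above that, the lower reaction energy is the more negative or less positive one; either member's reaction energy is a difference between the separate, relaxed molecules of the two sides: right-hand side less left-hand side.

The 4-nitrophenyl member's reaction energy in the gas phase amounts to -9.4 kcal/mol, the propyl member's to -6.1 kcal/mol, so that the 4-nitrophenyl member lies 3.3 kcal/mol lower.

In a conductor-like polarizable continuum model of acetonitrile the reaction energy of the 4-nitrophenyl member is -6.5 kcal/mol and that of the propyl member -2.6 kcal/mol; the 4-nitrophenyl member's reaction energy is the lower of the two, by 3.9 kcal/mol.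

The difference, the propyl member's reaction energy less the 4-nitrophenyl member's, is itself a reaction energy: that of a formal exchange, the propyl member's reaction run forwards and the 4-nitrophenyl member's run backwards.

Between the gas phase and the conductor-like model of acetonitrile the shifts in reaction energy are +2.9 kcal/mol for the 4-nitrophenyl member, +3.5 kcal/mol for the propyl member; with its sign, the difference is +3.3 kcal/mol before and +3.9 kcal/mol after the change, 0.6 kcal/mol apart.

For 196 pairs from 106 reactions of the class, 0.6 kcal/mol is the median size of a difference's change, 2.7 kcal/mol that of a reaction energy's shift; in eight pairs out of ten the change is 1.0 kcal/mol or less; a lower member is named in the gas phase in 140 pairs; in the conductor-like model of acetonitrile that member stays lower in 120, gives way in none, and the call is too close in 20; this pair is part of that count.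

For one more pair from the class, no correction is applied: the difference in the gas phase is taken over in the conductor-like model of acetonitrile, and eight times out of ten that misses by 1.0 kcal/mol or less; in 120 of the 140 ranked pairs the lower member stays the same; the 0.6 kcal/mol of a difference compares with 2.7 kcal/mol for a reaction energy on its own: at least double; agreement between the two settings is counted; the accuracy of the continuum model is a separate matter.

This pair: a change of 0.6 kcal/mol in the difference, within the 1.0 kcal/mol that covers eight pairs in ten; the 4-nitrophenyl member stays the lower member, in the gas phase and in the conductor-like model of acetonitrile.

How often such an estimate holds was counted on some computed cases of the class; for further cases it may hold less often.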